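In `N#CC[C:8]([O:4][CH2:2][C:1]#[CH:6])=[CH2:3]>>N#CC[C:8](=[O:4])[CH2:3][CH:6]=[C:1]=[CH2:2]`, C3-C6 has to be made and O4-C2 has to be broken. As drawn, from left to right, this step is a propargyl Claisen-type [3,3]-sigmatropic rearrangement to an allene. The reactant, `[CH:6]#[C:1][CH2:2][O:4][C:8](=[CH2:3])CC#N`, is an enol ether: O4 links C8, a carbon of the double bond C3-C8, to C2, a methylene carbon that carries a terminal alkyne. C3 is the methylene end of that double bond, and C8 also bears a cyanomethyl group. C1 and C6 are the two alkyne carbons, with C1 joined to C2 and C6 bearing one hydrogen. The product, `[CH2:2]=[C:1]=[CH:6][CH2:3][C:8](=[O:4])CC#N`, is a ketone with an allene chain, in which C3 is a methylene carbon between C8 and C6. C8-O4 rises to a double bond, the carbonyl of the ketone, and C3-C8 drops to a single bond. C2-C1 rises to a double bond, C1-C6 is a double bond in the product, and C1 is the middle carbon of the allene, with C2 as its methylene end. All energies are electronic energies in the gas phase; a reaction energy is the difference between the reactant and the product, each at its lowest located minimum; one set of geometries, optimised at B3LYP-D3(BJ)/def2-SVP, serves both levels. This step's reaction energy is -21.2 kcal/mol at M06-2X/def2-TZVP and -24.0 kcal/mol at ωB97M-V/def2-TZVP: the reaction energy shifts by -2.8 kcal/mol. For this class (197 counted steps), the shift has its median at -3.1 kcal/mol; -3.8 kcal/mol to -2.7 kcal/mol holds eight of ten; among those counted, this step lies inside that span. For a further step in this class, its reaction energy at M06-2X/def2-TZVP less 3.1 kcal/mol stands for the one at ωB97M-V/def2-TZVP, give or take 0.7 kcal/mol (how far the span above reaches from its median); it is the shift's spread that the margin measures: how near either level comes to the true value is another matter. This step by the rule: -21.2 kcal/mol less 3.1 kcal/mol comes to -24.3 kcal/mol; the value computed at ωB97M-V/def2-TZVP is -24.0 kcal/mol, a gap of 0.3 kcal/mol, inside the margin.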